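A: The forecaster's first thought on seeing `c1(cc([c:4](c(OC)c1)[O-:3])C(=O)Nc1n[nH]nn1)Br.c1([CH2:6][Br:9])ccc(F)cc1>>n1[nH]nnc1NC(=O)c1cc(cc([c:4]1[O:3][CH2:6]c1ccc(F)cc1)OC)Br.[Br-:9]` was that O3 should attack C6 with Br9 departing.

B: As drawn, the step is an SN2 attack on an alkyl halide by an aryloxide. How hard did it think this would be for that oxygen?

A: The forecaster reasoned that the nucleophile would be heavily tamed. The charge on O3 should spread into the ring and be stabilised further by the neighbouring amide and the ring bromine. The forecaster also reasoned that the amide hydrogen would cling to O3 and need loosening as the oxygen gave up electrons.

B: Did it see anything helping the reaction?

A: The forecaster thought that the ring next to C6 should help through conjugation. Bromide was expected to be a good leaving group. The forecaster judged that this tamed oxygen should face a noticeably higher barrier than a simple phenoxide would.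

B: What shape did it picture at the saddle point?

A: The forecaster pictured a loose transition state. The forecaster expected bond breaking to be fairly advanced because the nucleophile would be stabilised and the reaction would release no great energy. The forecaster expected C6-Br9 to be clearly stretched beyond its length in the reactant. O3-C6 should remain clearly beyond its length in the product.

B: Now the calculation. What stands behind its numbers?

A: Both energies and geometries rest on OrbMol v2, a neural network potential. Barriers count from the two partners' complex, as gas-phase electronic energy, except where stated.

B: How high is the step?

A: The calculation gives a barrier of 17.3 kcal/mol. The blind forecast of 15.0 kcal/mol for the barrier lay 2.3 kcal/mol too low. The barrier is that of one initial conformer.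

B: What is the arrangement around C6 in the transition structure?

A: The optimised structure has O3-C6-Br9 at 165° in the transition structure.

B: And the bonds around it?

A: GFN2-xTB provided charges and Wiberg bond orders. The transition state carries a bond order of 0.34 for O3-C6 at the saddle point, a bond order of 0.42 for C6-Br9 and a bond order of 1.27 for C4-O3.

B: Where does the charge go?

A: The aryloxide has given up charge at the transition state, and the fluorobenzyl bromide has taken up charge at the transition state.

B: Now the lengths, with C6-Br9.

A: The reactant shows C6-Br9 measuring 1.98 Å at the path's reactant end, and the saddle point shows a C6-Br9 separation of 2.56 Å in the transition state. The forecast of 2.38 Å for C6-Br9 came out 0.18 Å too short.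

B: And O3-C6?

A: The product shows O3-C6 at 1.46 Å at the product end of the path, and the saddle point shows an O3-C6 distance of 1.98 Å at the saddle point. The forecast of 2.00 Å for O3-C6 was 0.02 Å too long. The potential stands in for ωB97M-V/def2-TZVPD.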